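`CC(C)[C@H:9]([CH:5]=[CH2:8])[N+:7](C)(C)[O-:2]>>CC(C)/[CH:9]=[CH:5]/[CH2:8][O:2][N:7](C)C`

`C[N+:7](C)([C@@H:9](c1ccc(Br)cc1)[CH:5]=[CH2:8])[O-:2]>>C[N:7](C)[O:2][CH2:8]/[CH:5]=[CH:9]/c1ccc(Br)cc1`

The two reactions drawn here belong to one class: read from left to right, each is a [2,3]-Meisenheimer rearrangement of an allylic amine oxide.

The single change: C9 carries an isopropyl group in the isopropyl member and a 4-bromophenyl group in the 4-bromophenyl member, and everything else in the two reactants is drawn alike. Each reactant is a tertiary amine oxide. N7 bears the formal positive charge and four substituents: two methyl groups, O2 and C9. O2 bears the formal negative charge and is bonded to N7 alone. C9 also holds one hydrogen and a vinyl unit, with C5 attached to C9 and C8 as the terminal methylene. The same atoms react in both members. The C8-O2 bond forms and the C9-N7 bond breaks. C8-C5 drops to a single bond and C5-C9 rises to a double bond. The varied group stands directly on a reacting atom, C9, and its own atoms take no part in the drawn bond changes. Each product is a neutral hydroxylamine ether: N7 keeps its two methyl groups and O2, O2 links N7 to C8, and the chain runs through C8 and C5 to C9, with a trans double bond between C5 and C9 and the varied group at its end.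

The zero of both barriers is the reactant at its lowest located minimum; every barrier below is an electronic energy in the gas phase; one set of geometries, from B3LYP-D3(BJ)/def2-SVP, serves both levels; which barrier is the lower is said only for gaps over 1.0 kcal/mol.

The isopropyl member's barrier stands at 10.8 kcal/mol and the 4-bromophenyl member's at 6.2 kcal/mol at B3LYP-D3(BJ)/def2-SVP; the 4-bromophenyl member's is the lower by 4.6 kcal/mol.

At ωB97M-V/def2-TZVP one finds a barrier of 20.1 kcal/mol for the isopropyl member and of 15.3 kcal/mol for the 4-bromophenyl member; the 4-bromophenyl member's is the lower by 4.8 kcal/mol.

With the change of level the isopropyl member's barrier moves by +9.3 kcal/mol and the 4-bromophenyl member's by +9.1 kcal/mol: the gap (the 4-bromophenyl member's barrier less the isopropyl member's) goes from -4.6 kcal/mol to -4.8 kcal/mol and so moves by 0.2 kcal/mol.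

Among 128 counted pairs that 81 reactions of the class form, a barrier's move has a median size of 11.0 kcal/mol, a gap's move one of 1.1 kcal/mol, and eight of ten gaps move by no more than 1.8 kcal/mol; the order that is called at B3LYP-D3(BJ)/def2-SVP, in 64 pairs, stands at ωB97M-V/def2-TZVP in 54, is turned round in none and is too close to call in 10; the class's count takes in this pair too.

If a further pair of this class is in question, the gap at ωB97M-V/def2-TZVP is estimated as the gap at B3LYP-D3(BJ)/def2-SVP, plus or minus 1.8 kcal/mol in eight cases of ten; a barrier by itself moves by 11.0 kcal/mol in the median, at least twice as far as a gap (1.1 kcal/mol); what is counted is what the change of level does to a pair's gap, not the error of either level.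

The gap of this pair moves by 0.2 kcal/mol, which lies within the 1.8 kcal/mol that covers eight cases of ten; the 4-bromophenyl member has the lower barrier at B3LYP-D3(BJ)/def2-SVP and at ωB97M-V/def2-TZVP alike: the order holds.

How often such an estimate holds was counted on some computed cases of the class; for further cases it may hold less often.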